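Look at the drawing with me: `O=C[C@H]1C[C@H:5]2[CH:9]=[N:7][C@@H:4]1[N:8]=[N:3]2>>O=C[C@H]1C[CH:5]=[CH:9][N:7]=[CH:4]1.[N:3]#[N:8]`. What sits at the reacting atoms? The bridgehead carbons C4 and C5 each carry one hydrogen; C4 bears two nitrogens, N8 and N7, while C5 bears one, N3. The ring carbon next to C4 holds the aldehyde group, and the ring carbon next to C5 is a methylene group.

As drawn, from left to right, this step is a retro-Diels-Alder loss of dinitrogen from the bridged adduct of an azine and an alkene or allene.

What do you have on the left? One bicyclic molecule, with three bridges of two atoms each between C4 and C5: N3 and N8 joined by a double bond, N7 and C9 joined by a double bond, and the two carbons you have just met. No atom on either side carries a formal charge. Which bonds are gone on the right? C5-N3 breaks and N8-C4 breaks, and those are the only two bonds drawn as lost; no new bond appears between atoms that were apart on the left. The bridge of N3 and N8 now stands alone as dinitrogen, `[N:3]#[N:8]`, with N3-N8 drawn as a triple bond. And the rest of the molecule? C5-C9 rises to a double bond, C4-N7 rises to a double bond, and N7-C9 drops to a single bond. That gives the second product, `O=C[C@@H]1C=NC=CC1`, whose single ring holds six atoms, one of them nitrogen.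

A single level serves throughout, B3LYP-D3(BJ)/def2-SVP in the gas phase, for geometries and harmonic frequencies too; both reaction energies are differences between the separate, relaxed molecules of the two sides, product side less reactant side; the class is one in which one molecule becomes two. This step has an electronic reaction energy of -29.3 kcal/mol; with zero-point energy it stands at -33.9 kcal/mol: a correction of -4.6 kcal/mol. Every vibration keeps some energy even at absolute zero, its zero-point energy; where one molecule splits, some of its vibrations turn into translation and rotation of the two parts, which takes from the product side's zero-point energy. Leaving the class aside and counting all 8,144 computed steps in which one molecule becomes two, none larger than 24 non-hydrogen atoms, the median correction is -3.8 kcal/mol, four in five from -5.0 kcal/mol to -2.4 kcal/mol; for any such step of a class not counted here: take 3.8 kcal/mol off its electronic reaction energy; margin 1.4 kcal/mol. For the 538 steps counted in this class alone the correction has a median of -4.1 kcal/mol and spans -4.4 kcal/mol to -3.8 kcal/mol in four cases of five; this step's own correction lies under that range. Knowing the class sharpens the estimate: take 4.1 kcal/mol off the electronic reaction energy of a further step to reach the one with zero-point energy, margin 0.3 kcal/mol (how far that range reaches from its median); a margin here is on the correction alone, not on the reaction energy's own accuracy. On this step the coarser rule gives -33.1 kcal/mol against -33.9 kcal/mol computed: 0.8 kcal/mol apart, inside the coarser rule's margin of 1.4 kcal/mol. The class's rule, worked likewise: -29.3 kcal/mol less 4.1 kcal/mol gives -33.4 kcal/mol, 0.5 kcal/mol from the computed -33.9 kcal/mol, outside the class's margin of 0.3 kcal/mol; here the class's rule comes nearer.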